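In `CCOC(=O)C[C@@H:3]([CH2:9]C)[O:5][C:8](SC)=[S:1]>>CCOC(=O)C/[CH:3]=[CH:9]\C.CS[C:8](=[O:5])[SH:1]` the bonds to be made and broken are H9-S1, which forms, and H9-C9 and C3-O5, which break.

The step drawn here, read from left to right, is a Chugaev elimination.

What does the reactant carry at its reacting atoms? It is an ethyl ester with a xanthate group on its carbon chain. C3 is a stereocentre and bears one hydrogen, O5, C9 and the methylene group that leads to the ester carbonyl. C9 bears H9, a second hydrogen and a methyl group. O5 joins C3 to C8, and C8 bears S1 as a thiocarbonyl sulfur and a methylthio group.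

Which atoms make up the ring at the saddle point? H9, S1, C8, O5, C3 and C9 form a ring of six atoms there.

What is new in the products? C9-C3 rises to a double bond in the unsaturated ester `C/[CH:9]=[CH:3]\CC(=O)OCC`, with the methyl group and the methylene group cis across it as drawn. In `CS[C:8](=[O:5])[SH:1]`, O5-C8 rises to a double bond, C8-S1 drops to a single bond, and S1 bears the former H9.

Both barriers are electronic energies in the gas phase, counted from the reactant at its lowest located minimum, on geometries from B3LYP-D3(BJ)/def2-SVP.

-2.4 kcal/mol: by so much this step's barrier moves from B3LYP-D3(BJ)/def2-SVP, 37.3 kcal/mol, to B3LYP-D3(BJ)/def2-TZVP, 34.9 kcal/mol.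

Among the 224 steps of its class computed alike the median move is -1.6 kcal/mol; between -2.6 kcal/mol and -0.9 kcal/mol lie eight of ten: this step lies inside that span.

Take what B3LYP-D3(BJ)/def2-SVP gives for the barrier of a next step computed alike, add the class's median, and the result estimates the B3LYP-D3(BJ)/def2-TZVP barrier within an allowance of 1.0 kcal/mol: eight of ten or more of the counted steps lay inside.

Taken as it is, this step's barrier at B3LYP-D3(BJ)/def2-SVP misses the one at B3LYP-D3(BJ)/def2-TZVP by 2.4 kcal/mol; the sum with the median is 35.7 kcal/mol, 0.8 kcal/mol the distance left: within the allowance.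

This step belongs to the 224 steps counted.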